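Reading off the drawing, with an eye on the groups on and beside the reacting atoms: `C[Si](C)(C)O[C:8]1=[CH:6][C@@H:4]([SiH3:2])[CH:1]=[CH:5]1>>C[Si](C)(C)O[C:8]1=[CH:5][C@H:1]([SiH3:2])[CH:4]=[CH:6]1`. As drawn, from left to right, this step is a [1,5]-sigmatropic shift of a silyl group around a cyclopentadiene ring.

The ring in the reactant has five carbons and two carbon-carbon double bonds. C4 is its one saturated ring carbon: it bears the silyl group through Si2, plus one hydrogen, and has C6 and C1 as ring neighbours. C1 carries one hydrogen and is doubly bonded to C5, which also carries one hydrogen. C6 carries one hydrogen as well and is doubly bonded to C8. C8 holds the one other substituent on the ring, a trimethylsilyloxy group, attached through its oxygen. The silicon of that group keeps its three methyl groups and its oxygen, and the carbon-oxygen bond at C8 stays as drawn. Si2 keeps its three hydrogens.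

C4 and C1 are directly bonded, and that ring bond stays in place across the step. The Si2-C4 bond breaks and the Si2-C1 bond forms. In the same step, C1-C5 drops to a single bond and C8-C6 drops to a single bond, while C4-C6 rises to a double bond and C5-C8 rises to a double bond. The product is new at C1, now the saturated ring carbon with Si2 and one hydrogen, and at C4, now an alkene carbon with one hydrogen; C8 keeps the trimethylsilyloxy group, on a double bond to C5.

Gas phase, electronic energies, barriers from the reactant at its lowest located minimum; the geometries come from B3LYP-D3(BJ)/def2-SVP. This step's barrier is 16.3 kcal/mol at B3LYP/def2-SVP and 15.8 kcal/mol at B3LYP-D3(BJ)/def2-SVP: it moves by -0.5 kcal/mol. For that change the class's median is -0.4 kcal/mol over 212 steps computed alike; eight of ten lie between -1.1 kcal/mol and +0.4 kcal/mol; this step lies inside that span. Between B3LYP/def2-SVP and B3LYP-D3(BJ)/def2-SVP the class's median move is small, -0.4 kcal/mol: on a next step of this class computed alike it is the allowance that counts: 0.8 kcal/mol around the barrier at B3LYP/def2-SVP with the median added, as in eight of ten or more of these steps. Held against this step: the sum, 15.9 kcal/mol, lies 0.1 kcal/mol from the barrier at B3LYP-D3(BJ)/def2-SVP, 15.8 kcal/mol: inside the allowance.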